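Look at what sits on the reacting atoms in this reaction: `CC[n:3]1[n:7][c:1](-c2ccc([N+](=O)[O-])cc2)[o:8][c:6]1=O>>CC[N-:3][N+:7]#[C:1]c1ccc([N+](=O)[O-])cc1.O=[C:6]=[O:8]`. As drawn, from left to right, this step is a loss of carbon dioxide from a 1,3,4-oxadiazol-2(3H)-one to a nitrile imine.

Which groups do you find on the ring? N3 carries an ethyl group, and C1 carries a phenyl ring with a nitro group para to the link. C6 carries a carbonyl oxygen outside the ring. N7 and O8 carry no group at all: each is bonded to its two ring neighbours and to nothing else.

How is the ring built? Five atoms close it, in the order N3, N7, C1, O8, C6 and back to N3.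

Which bonds must go? Two of them: C1-O8 breaks, and N3-C6 breaks. Each of these bonds has one end on C6 or O8, and those two atoms leave with the carbonyl oxygen as a separate molecule, `O=C=O`. The ring is gone, and N3, N7 and C1 remain as an open chain, `CC[N-][N+]#Cc1ccc([N+](=O)[O-])cc1`.

What is new in the products? In the carbon dioxide, C6-O8 rises to a double bond, and C6 now bears two doubly bonded oxygens. In the nitrile imine, C1 and N7 share a triple bond, and N7 bears a formal positive charge. N3 now has the ethyl group and N7 as its neighbours, and it bears a formal negative charge.

Gas phase, electronic energies, barriers from the reactant at its lowest located minimum; the geometries come from B3LYP-D3(BJ)/def2-SVP.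

From M06-2X/def2-TZVP to ωB97M-V/def2-TZVP this step's barrier goes from 61.1 kcal/mol to 62.5 kcal/mol: by +1.4 kcal/mol.

The median move among 111 steps of its class computed alike is +0.9 kcal/mol; eight of ten are found in the span from +0.5 kcal/mol to +1.5 kcal/mol: this step lies inside that span.

Take what M06-2X/def2-TZVP gives for the barrier of a next step computed alike, add the class's median, and the result estimates the ωB97M-V/def2-TZVP barrier within an allowance of 0.6 kcal/mol: no fewer than eight of ten counted steps lay within the allowance.

Left as they are, this step's two barriers are 1.4 kcal/mol apart; counting the median in, the sum is 62.0 kcal/mol, the distance 0.5 kcal/mol: within the allowance.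

This step is one of the 111 steps counted.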